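Start with the drawn structure. The reactant `O=C1NC[CH:5]=[CH:7]1` is a five-membered lactam ring. C7 sits directly next to the carbonyl carbon and carries the hydrogen H7. C5 is its partner in the ring double bond, and on its other side C5 is joined to the methylene group that leads on to the ring nitrogen. The carbonyl group and the alkene are neighbours, with C7 as the link between them.

The product `[O-]C1=[C+:7][CH2:5]CN1` keeps the same ring. The former H7 now stands on C5. C7 has no hydrogen left and is drawn with a positive charge, while the oxygen is drawn with a negative charge and the carbon that bears it has a double bond to C7. The hydrogen moves from one alkene carbon to the one beside it: C7-H7 breaks and C5-H7 forms. C5-C7, drawn double in the reactant, drops to a single bond, and so does the carbonyl C=O. At the saddle point the reacting atoms C5, C7 and H7 form a ring of three atoms.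

The saddle point and the minima on both sides of it were located at B3LYP-D3(BJ)/def2-SVP. Every other level named below is a single point on those geometries.

For somebody who reads such a number in a paper, the questions are plain. How high is the climb for this hydrogen shift? How much energy separates the charged product from the lactam? And how much do these values move when the level is changed while the geometries stay as they are?

One convention comes ahead of the energies: barriers are counted from the minimum at the reactant end of the path; unless something else is named they are given in electronic energy, in the gas phase, at B3LYP-D3(BJ)/def2-SVP.

For the geometry's own level the calculation gives an 82.1 kcal/mol barrier in electronic energy above the minimum at the reactant end of the path at B3LYP-D3(BJ)/def2-SVP in the gas phase. For the product side it gives a reaction energy of 80.7 kcal/mol in electronic energy between the minima at the two ends of the path at B3LYP-D3(BJ)/def2-SVP in the gas phase.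

What does the dispersion term contribute here? With the term left out, the calculation gives an 82.0 kcal/mol barrier in electronic energy above the minimum at the reactant end of the path at B3LYP/def2-SVP//B3LYP-D3(BJ)/def2-SVP in the gas phase. According to the calculation, at B3LYP-D3(BJ)/def2-SVP, in electronic energy, the D3(BJ) dispersion term moves the barrier, counted from the minimum at the reactant end of the path, by 0.1 kcal/mol, which counts as about the same. The product side then comes out as a reaction energy of 80.6 kcal/mol in electronic energy between the minima at the two ends of the path at B3LYP/def2-SVP//B3LYP-D3(BJ)/def2-SVP in the gas phase.

Next come the two levels with the other basis set. For the hydrogen shift, the calculation gives an 81.1 kcal/mol barrier in electronic energy above the minimum at the reactant end of the path at M06-2X/def2-TZVP//B3LYP-D3(BJ)/def2-SVP in the gas phase. Beside it stands a reaction energy of 81.3 kcal/mol in electronic energy between the minima at the two ends of the path at M06-2X/def2-TZVP//B3LYP-D3(BJ)/def2-SVP in the gas phase.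

One level remains, and the calculation gives a 78.9 kcal/mol barrier in electronic energy above the minimum at the reactant end of the path at ωB97M-V/def2-TZVP//B3LYP-D3(BJ)/def2-SVP in the gas phase. The product side comes out as a reaction energy of 78.7 kcal/mol in electronic energy between the minima at the two ends of the path at ωB97M-V/def2-TZVP//B3LYP-D3(BJ)/def2-SVP in the gas phase. Set against the geometry's own level, the calculation finds that in electronic energy in the gas phase, the change from B3LYP-D3(BJ)/def2-SVP to ωB97M-V/def2-TZVP//B3LYP-D3(BJ)/def2-SVP lowers the barrier, counted from the minimum at the reactant end of the path, by 3.3 kcal/mol.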